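What can be read off the drawing before any number is asked for? The reactant `N[C:8](=[O:7])/[C:5](O)=[CH:2]/N` is an open chain. C8 carries an amino group and the doubly bonded oxygen O7. Its neighbour C5 carries a hydroxyl group. C5 is joined by a double bond to C2, which bears a hydrogen and a second amino group. The product `N[C:8]1=[C:5](O)[CH:2](N)[O:7]1` is a ring of four atoms: O7, C8, C5 and C2. One new bond, C2-O7, forms. C5-C2 drops to a single bond, C8-C5 rises to a double bond, and C8-O7 drops to a single bond. No bond of the drawing is broken outright, and C2 ends with four single bonds.

What would one expect from this alone? The forecaster reasoned that the amino group on C2 and the hydroxyl on C5 push electrons toward the carbonyl at C8 (a mistake for the hydroxyl, whose lone pair pushes toward C2 instead), and that the open chain should therefore be especially comfortable. It reasoned that ring closure would destroy this delocalization and add the cost of a small ring, so the product should lie above the reactant. The forecaster concluded that the transition state should look like the product. The forecaster argued that the barrier should hold the cost of the reverse opening with the energy difference of the two ends on top. It pictured the new bond and the shift of the double bonds as one twisting motion, so it expected no intermediate on the way.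

Now the path itself. Two conventions have to be fixed before any point can be looked at. On the energies, the level is B3LYP-D3(BJ)/def2-SVP in the gas phase and the energies are given in electronic energy, unless something else is named; a barrier is counted from the minimum at the reactant end of the path. On the bonds, by bond order is meant the Wiberg bond order in the IAO basis.

Where do O7 and C2 stand at the reactant end of the stretch, and what has been paid there? The calculation gives this answer: 1% into the stretch of the path in which the bonds change, the electronic energy at B3LYP-D3(BJ)/def2-SVP in the gas phase stands at 35.4 kcal/mol above the minimum at the reactant end of the path; C2-O7 is 2.34 Å long (bond order 0.08).

The next thing to know is where the top sits. According to the calculation, the transition state lies at 65% of the stretch of the path in which the bonds change. On the position: the blind forecast that the transition state would be late holds: judged by how far the bond changes have come, the transition state is late.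

How high is that top? The calculation gives a 51.3 kcal/mol barrier in electronic energy above the minimum at the reactant end of the path at B3LYP-D3(BJ)/def2-SVP in the gas phase. A second functional on the same geometries gives a 49.3 kcal/mol barrier in electronic energy above the minimum at the reactant end of the path at ωB97M-V/def2-TZVP//B3LYP-D3(BJ)/def2-SVP in the gas phase. On the height: the blind forecast of 40.0 kcal/mol for the barrier in electronic energy above the minimum at the reactant end of the path at B3LYP-D3(BJ)/def2-SVP in the gas phase came out 11.3 kcal/mol too low.

What remains to be checked is the product end of the stretch, again at the contact between C2 and O7. There the calculation finds that 99% into the stretch of the path in which the bonds change, the electronic energy at B3LYP-D3(BJ)/def2-SVP in the gas phase stands at 49.0 kcal/mol above the minimum at the reactant end of the path; C2-O7 is 1.60 Å long (bond order 0.72).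

Is there any resting place between the two ends? On the shape of the path: the blind forecast that the path would run in one stage holds: the path runs in one stage.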